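A: The forecaster saw the drawn structures and the bonds that change. It saw no number of the calculation. The reaction as it stood before the forecaster: `c1(ccc(Oc2ccccc2)cc1)-c1csc2c(-c3cnn(c3)C([CH:9]=[CH2:6])=O)cnc(N)c21.C[N:5](C)[CH2:3]>>Nc1c2c(scc2-c2ccc(Oc3ccccc3)cc2)c(cn1)-c1cnn(C([CH:9][CH2:6][CH2:3][N:5](C)C)=O)c1`

B: What kind of step is that?

A: In kind, the step is an attack of a carbon radical at the methylene end of an alkene that bears a carbonyl group.

B: Read the atoms for me.

A: C3 carries the unpaired electron in the dimethylaminomethyl radical and is bonded to N5. In the substrate, C6 is the methylene end of the alkene and C9 is the alkene carbon on the carbonyl group. That carbonyl group sits on a nitrogen of a five-membered ring with two nitrogens. C6-C3 is the new bond, C6-C9 drops to a single bond, and in the product the unpaired electron is drawn on C9.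

B: What did the forecaster make of the partners?

A: The forecaster reasoned that the lone pair on N5 would raise the singly occupied orbital on C3. It thought the radical would be strongly nucleophilic. The forecaster argued that the acyl pyrazole would be a particularly electron-poor acceptor with a low-lying orbital. It expected polar charge transfer from radical to alkene to stabilise the transition state.

B: What geometry did it draw from that?

A: The step should be clearly exothermic, so the transition state should be early with a long forming bond. The forecaster judged that polar assistance would stretch C6-C3 a little further.

B: And the height?

A: The forecaster assumed that the main translational entropy cost would be paid once the partners sat together. Attack at C6 should meet almost no resistance. It expected tightening of the contacts between the partners to add a free energy penalty to the electronic barrier.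

B: On to the calculation. What energies count here?

A: The scale is gas-phase free energy (1 atm, 298 K, Grimme's treatment of low modes), from the two partners' complex. Energies and structures are those of OrbMol v2, which is a neural network potential.

B: How high is it, then?

A: The step has a barrier of 2.5 kcal/mol. The blind guess of 6.0 kcal/mol for the barrier lay 3.5 kcal/mol too high. Just one starting conformer and arrangement of the partners was followed.

B: And the step as a whole?

A: It comes with a -15.8 kcal/mol reaction energy between the minima at either end.

B: Now the geometry. What about the alkene bond?

A: The calculation shows a C6-C9 separation of 1.33 Å at the start of the path, a C6-C9 distance of 1.35 Å at the saddle point and a C6-C9 distance of 1.48 Å at the product end.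

B: And the bond between the radical carbon and its nitrogen?

A: There the structures show N5-C3 measuring 1.38 Å at the reactant end, an N5-C3 distance of 1.36 Å at the saddle point and an N5-C3 distance of 1.44 Å at the product end.

B: Then the new bond.

A: The optimised structures give C6-C3 of length 1.56 Å at the product end and a C6-C3 distance of 2.60 Å at the saddle point. The forecast of 2.35 Å for C6-C3 ended up 0.25 Å too short. The potential aims to copy ωB97M-V with def2-TZVPD.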